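I start with what the drawing shows. The reactant is `[CH:8]#[C:1][C@H:3](C[Si](C)(C)C)[O:6][CH:2]=[CH2:4]`. C3 is a stereocentre. It carries three groups that matter to me: the ethynyl group through C1, the vinyloxy group through O6, and a methylene arm that ends in a trimethylsilyl group. C8 is the terminal alkyne carbon and bears one hydrogen. C4 is the terminal methylene of the vinyl ether. The silyl arm sits next to C3 and takes no part in the bond changes.

Now I walk the chain: C4, C2, O6, C3, C1, C8. Six atoms in a row, with unsaturation at each end. The product is `C[Si](C)(C)CC=C=CCC=O`, an allene with an aldehyde at the other end of the chain.

I commit to the bonds. C4-C8 forms. O6-C3 breaks. C2-O6 rises to a double bond, and that gives the aldehyde. C3-C1 rises to a double bond. C4-C2 drops to a single bond. C1-C8 goes from triple to double, and with its neighbour that makes the allene. At the saddle point the reacting atoms form a ring of six atoms.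

That settles the step. Now I need an energy, and a convention for it. Here the level is B3LYP-D3(BJ)/def2-SVP in the gas phase and the energies are given in electronic energy, unless something else is named; a barrier is counted from the reactant at its lowest located minimum.

How high is the climb at the geometry's own level? The calculation finds a barrier of 26.5 kcal/mol in electronic energy above the reactant at its lowest located minimum at B3LYP-D3(BJ)/def2-SVP in the gas phase. What does the step give back? The two relaxed sides leave a reaction energy in electronic energy between the separate, relaxed molecules of the two sides at B3LYP-D3(BJ)/def2-SVP in the gas phase that comes to -23.3 kcal/mol.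

Every other level is a single point on these same geometries. How far does the number differ from one level to the next? I take them by name.

I begin with the plain variant and its own basis set. It returns a barrier of 24.7 kcal/mol in electronic energy above the reactant at its lowest located minimum at B3LYP/6-31G(d)//B3LYP-D3(BJ)/def2-SVP in the gas phase. As for the shift, going from B3LYP-D3(BJ)/def2-SVP to B3LYP/6-31G(d)//B3LYP-D3(BJ)/def2-SVP, in electronic energy in the gas phase, lowers the barrier, counted from the reactant at its lowest located minimum, by 1.8 kcal/mol. The two sides are separated by a reaction energy in electronic energy between the separate, relaxed molecules of the two sides at B3LYP/6-31G(d)//B3LYP-D3(BJ)/def2-SVP in the gas phase that comes to -25.6 kcal/mol.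

Next I keep the geometry's method and change only the basis set. On the same geometries I obtain a barrier of 24.5 kcal/mol in electronic energy above the reactant at its lowest located minimum at B3LYP-D3(BJ)/def2-TZVP//B3LYP-D3(BJ)/def2-SVP in the gas phase. Against the starting level, going from B3LYP-D3(BJ)/def2-SVP to B3LYP-D3(BJ)/def2-TZVP//B3LYP-D3(BJ)/def2-SVP, in electronic energy in the gas phase, lowers the barrier, counted from the reactant at its lowest located minimum, by 2.0 kcal/mol. For the two sides I get a reaction energy in electronic energy between the separate, relaxed molecules of the two sides at B3LYP-D3(BJ)/def2-TZVP//B3LYP-D3(BJ)/def2-SVP in the gas phase that comes to -23.0 kcal/mol.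

Now the other family of levels, two basis sets in turn. With the one that has diffuse functions I find a barrier of 30.4 kcal/mol in electronic energy above the reactant at its lowest located minimum at ωB97X-D/6-311+G(d,p)//B3LYP-D3(BJ)/def2-SVP in the gas phase. Here going from B3LYP-D3(BJ)/def2-SVP to ωB97X-D/6-311+G(d,p)//B3LYP-D3(BJ)/def2-SVP, in electronic energy in the gas phase, raises the barrier, counted from the reactant at its lowest located minimum, by 3.9 kcal/mol. The product side comes with a reaction energy in electronic energy between the separate, relaxed molecules of the two sides at ωB97X-D/6-311+G(d,p)//B3LYP-D3(BJ)/def2-SVP in the gas phase that comes to -23.0 kcal/mol.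

One level remains. It has a barrier of 30.8 kcal/mol in electronic energy above the reactant at its lowest located minimum at ωB97X-D/def2-TZVP//B3LYP-D3(BJ)/def2-SVP in the gas phase. For the two sides it has a reaction energy in electronic energy between the separate, relaxed molecules of the two sides at ωB97X-D/def2-TZVP//B3LYP-D3(BJ)/def2-SVP in the gas phase that comes to -22.7 kcal/mol. And the shift: going from B3LYP-D3(BJ)/def2-SVP to ωB97X-D/def2-TZVP//B3LYP-D3(BJ)/def2-SVP, in electronic energy in the gas phase, raises the barrier, counted from the reactant at its lowest located minimum, by 4.3 kcal/mol.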